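Which groups sit at the reacting atoms? In `O=[C:9]=[CH:8]Cl.Fc1ccc([CH:2]=[O:1])cc1>>O=[C:9]1[C@@H:8](Cl)[C@H:2](c2ccc(F)cc2)[O:1]1`, C8 bears a chlorine and a hydrogen and is doubly bonded to C9, and C9 carries the ketene oxygen by a second double bond. C2 is the aldehyde carbon: it bears a hydrogen and a para-fluorophenyl ring, and it is doubly bonded to O1.

The step drawn here, read from left to right, is a [2+2] cycloaddition of a ketene with a carbonyl compound to a beta-lactone.

Which molecules stand on each side? The left side holds two: `O=C=CCl` is chloroketene and `O=Cc1ccc(F)cc1` is para-fluorobenzaldehyde. The right side holds one, `O=C1O[C@@H](c2ccc(F)cc2)[C@@H]1Cl`, whose ring has four atoms, three of them carbon and one oxygen.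

Which bonds are new on the product side? C8-C2 forms, joining the chlorine-bearing carbon to the aldehyde carbon. C9-O1 forms, joining the ketene carbonyl carbon to the aldehyde oxygen.

What becomes of the double bonds? C8-C9 drops to a single bond, and C2-O1 drops to a single bond.

What stands at the reacting atoms in the product? C9 is bonded to two oxygens, O1 in the ring and the carbonyl oxygen outside it. C8 and C2 each have four different groups, and the product is drawn with a defined configuration at each.

The two levels differ in how the energy is computed, not in the structures: the geometries are those of B3LYP-D3(BJ)/def2-SVP; by reaction energy is meant the difference between the separate, relaxed molecules of the two sides; electronic energies in the gas phase are used throughout.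

This step's reaction energy reads -32.3 kcal/mol at M06-2X/def2-TZVP and -34.1 kcal/mol at ωB97M-V/def2-TZVP: a shift of -1.8 kcal/mol.

Within the class, over 383 counted steps, the shift has its median at -1.7 kcal/mol; -2.2 kcal/mol to -1.2 kcal/mol holds eight of ten; this step is among those counted and lies inside that span.

With a further step of this class in hand, its reaction energy at M06-2X/def2-TZVP less 1.7 kcal/mol stands for the one at ωB97M-V/def2-TZVP, give or take 0.5 kcal/mol (how far that span reaches from its median); it is the shift's spread that the margin measures: how near either level comes to the true value is another matter.

For this step the rule yields -32.3 kcal/mol less 1.7 kcal/mol, that is -34.0 kcal/mol, against -34.1 kcal/mol at ωB97M-V/def2-TZVP, 0.1 kcal/mol away, inside the margin.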